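The drawn step is `[Pd+:6]<-1<-2(<-[P:4](CCC[P:3]2(C)C)(C)C)([c:1]2cc(c(-c3nnc([nH]3)N)cc2)Oc2ccccc2F)<-[CH2:5]=[CH:2]1C#N>>[Pd+:6]<-12<-3(<-[P:3](C)(C)CCC[P:4]3(C)C)<-[c:1]3(cc(c(c[cH]31)-c1[nH]c(N)nn1)Oc1c(F)cccc1)[CH2:5][C@@H:2]2C#N`. Start at the amino group on the triazole ring: that ring is bonded to a benzene ring, which also carries a fluorophenoxy group, and C1 of this benzene ring is bonded to Pd6. What happens here is the shift of an aryl carbon from cationic palladium to a bound alkene. The alkene, with C5 as its methylene carbon and C2 bearing the nitrile, is held by Pd6 through both carbons. The ligands on Pd6 at the start include bis(dimethylphosphino)propane. The system carries a single positive charge overall, and the counterion was left out. OrbMol v2 (a neural network potential) gave both energies and geometries. As drawn, C1-C5 forms, Pd6-C5 breaks and Pd6-C1 loosens. On Pd6, C1 lies opposite P4 at the start and C2 opposite P3 at the end, and no rearranged form was calculated. The alkene starts in the plane of the other ligands, so no turn from an upright form is in the barrier. At the end the ring that moved is held side-on by Pd6, through C1 and a neighbouring carbon, drawn as two arrows.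

The forecaster was given the drawing, the kind of step, the method and a note on the starting form, but no number. It judged that the small methyl groups on the chelating, strongly donating diphosphine left little steric pressure either way. It noted that bond formation at C5 sent the aryl group to the methylene end and left the metal on C2, the electronically favoured direction, as a metal-carbon bond next to the nitrile is polar and stabilised. It reasoned that the aryl ring, with no ortho substituent, could lend its pi system to a tight cyclic migration, and that the azole and aryloxy groups changed the ring's nucleophilicity only slightly. It recalled that aryl groups migrate readily, but that the electron-poor alkene held fairly well to the cation and deepened the starting minimum, which led it to a moderate barrier. It counted a carbon-carbon sigma bond and a metal-alkyl bond gained for a pi bond and a metal-aryl bond lost, added a strong side-on arene contact in the gas-phase cation, and so looked for clear exothermicity. It took that exothermicity to point to an early saddle point, with C1-C5 still long and Pd6-C1 stretched only a little.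

Turn now to the calculation. C1-C5 passes from 2.59 Å through 2.07 Å at the top to 1.51 Å. For C1-C5 at the saddle the forecast was 2.02 Å, 0.05 Å too short. Pd6-C1 is 2.06 Å at the outset and 2.14 Å at the top. The guess for Pd6-C1 at the saddle, 2.10 Å, came out 0.04 Å too short. Pd6-C5 stands at 2.32 Å at the top, against 2.37 Å at the outset and 2.79 Å at the finish. OrbMol v2 approximates ωB97M-V/def2-TZVPD; a small network taught at this level on like steps corrected its electronic energies. C2-C5 stands at 1.42 Å at the top, against 1.36 Å at the outset and 1.53 Å at the finish. The zero is the first minimum, with gas-phase electronic energy, if nothing else is said. The path passes over a saddle point 4.0 kcal/mol above the start in electronic energy. The path was followed from one starting conformer. The guess of 14.0 kcal/mol for the barrier in electronic energy proved 10.0 kcal/mol too high. The end lies 26.3 kcal/mol below the start in electronic energy. For the end minus the start in electronic energy the forecast came to -16.0 kcal/mol, 10.3 kcal/mol too high. The end faces an activation barrier of 30.3 kcal/mol in electronic energy for the way back. The step carries a free energy barrier of 4.3 kcal/mol at 298 K and one atmosphere (low modes after Grimme). The thermal terms stem from the uncorrected potential. In free energy at 298 K the end lies at -24.3 kcal/mol against the start. Only this step of the cycle was calculated.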